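On the left of `COC(=O)C[N+:6](=[CH2:1])[O-:9].NC(=O)[CH:3]=[CH2:7]>>COC(=O)C[N:6]1[CH2:1][C@H:3](C(N)=O)[CH2:7][O:9]1`, the nitrogen N6 carries the methylene carbon C1 by a double bond, the oxygen O9 by a single bond, and a methylene group that leads to a methyl ester; N6 bears the formal positive charge and O9 the formal negative one. The partner is acrylamide, whose alkene carbon C3 holds the carbamoyl group and one hydrogen, while the other alkene carbon, C7, is a bare methylene end. As drawn, from left to right, this step is a 1,3-dipolar cycloaddition of a nitrone to an alkene. Two bonds form: C1-C3 joins the methylene carbon of the nitrone to the substituted alkene carbon, and O9-C7 joins the oxygen to the methylene end of the alkene. C1-N6 drops to a single bond, and C3-C7 drops to a single bond. The product is a neutral five-membered ring of N6, C1, C3, C7 and O9, an isoxazolidine, with no formal charge left on N6 or O9. C3 is a stereocentre in the product, drawn with one configuration. No structure was relaxed in a solvent model: each such model acts on the gas-phase geometries as they are; each barrier stands above the separated molecules; the barriers told here are electronic energies, all at B3LYP-D3(BJ)/def2-SVP. From a conductor-like polarizable continuum model of acetonitrile to the SMD (solvation model based on density) continuum model of acetonitrile this step's barrier goes from 4.9 kcal/mol to 4.4 kcal/mol, and the shift is -0.5 kcal/mol. Looking at all 513 counted steps of this class, the shift of the barrier has -0.6 kcal/mol as its median and -1.0 kcal/mol to -0.1 kcal/mol as the span of eight in ten; this step, itself counted, lies within that span. For a further step that belongs to this class, its barrier in the conductor-like model of acetonitrile less 0.6 kcal/mol stands for the one in the SMD model of acetonitrile; the margin on that is 0.5 kcal/mol, the farthest that the span runs from its median; that margin is on the change of model alone; with 0.5 kcal/mol of margin on 0.6 kcal/mol, eight cases of ten share the sign of the shift, while its size runs from -1.0 kcal/mol to -0.1 kcal/mol. With this step's own numbers the rule reads 4.9 kcal/mol less 0.6 kcal/mol, or 4.3 kcal/mol, beside 4.4 kcal/mol computed in the SMD model of acetonitrile; the gap, 0.1 kcal/mol, lies inside the margin; with nothing taken off the gap would be 0.5 kcal/mol.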